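What the forecaster had in front of it were the two structures, the bonds that change, the level, the medium and the question asked; what it lacked was any number from the calculation. The forecaster reasoned from the drawing alone. The step as drawn is `CC(C)[C:6]1=[CH:5][CH:3]=[CH:1][C@:2]1(C)[CH:7]=O>>CC(C)[C:6]1=[C:2](C)[C@@H:1]([CH:7]=O)[CH:3]=[CH:5]1`. As drawn, from left to right, this step is a [1,5]-sigmatropic shift of an acyl group around a cyclopentadiene ring.

The drawing can be read without any computation. The ring has five atoms: C1, C2, C6, C5 and C3. In the reactant the formyl carbon C7 is bonded to C2, a ring carbon that also carries a methyl group, and the isopropyl group stands on C6. The ring double bonds lie between C5 and C6 and between C1 and C3. In the product C7 is bonded to C1, which also bears a hydrogen, and the methyl group stays on C2. So C7-C2 breaks and C7-C1 forms in the same step. C2-C6 rises to a double bond and so does C3-C5, while C1-C3 and C5-C6 each drop to a single bond.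

The forecaster reasoned that the carbonyl carbon would be electrophilic. It reasoned that the carbonyl pi system could interact with the ring pi system in a bridged transition state. A formyl group should then travel well around the ring, and its barrier should stay clearly under that of a migrating alkyl group. The forecaster judged that the step would release energy, and it expected this to pull the transition state slightly toward the reactant side. The forecaster thought that a bridged shift of this kind should still keep C7 roughly equidistant from C1 and C2. It concluded that the transition state would be central overall. C7-C1 was expected to stay a little longer than C7-C2 at that point, and both contacts should show clear partial bonding. It guessed a figure for the barrier and one for each of the two lengths.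

The calculation locates a saddle point with a single imaginary frequency of 472i cm-1. The bond that is lost comes up for inspection now. The reactant end of the path has C7-C2 at 1.55 Å at the reactant end of the path, while the saddle point has C7-C2 at 1.84 Å at the transition state. The forecast of 2.10 Å for C7-C2 is 0.26 Å longer than the calculated value. The new bond is the next item. The product end of the path has C7-C1 at 1.53 Å at the product end of the path, while the saddle point has C7-C1 at 1.83 Å at the transition state. The forecast of 2.20 Å for C7-C1 is 0.37 Å longer than the calculated value. C7-C1 at the transition state, 1.83 Å, and C7-C2, 1.84 Å, are about the same.

Distances alone leave open how much bonding is present, and a common measure helps here: by bond order is meant the Wiberg bond order in the IAO basis, by charge the IAO charge, at B3LYP-D3(BJ)/def2-SVP. The saddle point shows a C7-C1 bond order of 0.48 at the transition state and a C7-C2 bond order of 0.46. C7-C1 has covered 49% of the way to its product bond order, and C7-C2 has covered 51% of the way to its product bond order. The two forming and breaking bonds have made 50% of their change in bond order on average. The blind forecast that the transition state would be central holds: this is a central transition state. At the transition state, C7-C2 and C7-C1 are about equally far along. C7-C1 makes up 52% of the stretching of the two forming and breaking bonds in the imaginary mode, and C7-C2 makes up 48% of the stretching of the two forming and breaking bonds in the imaginary mode.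

The ring bonds deserve a look as well. At the saddle point the calculation has a C2-C6 bond order of 1.26 at the transition state and a C3-C5 bond order of 1.44. Their two neighbours in the list of changing bonds show a C1-C3 bond order of 1.30 and a C5-C6 bond order of 1.41. Along the path C7-C2 and C7-C1 change together, and along the path the bonds change in one stage. The charges on the three carbons involved can be read in pairs. C7 shows 0.27 e on C7 at the reactant end of the path and 0.26 e on C7 at the transition state. C2 shows -0.02 e on C2 at the reactant end of the path and 0.00 e on C2 at the transition state. C1 shows -0.15 e on C1 at the reactant end of the path and -0.15 e on C1 at the transition state.

There remains the question of energy. The setting, unless another is named: electronic energy, ωB97M-V/def2-TZVP//B3LYP-D3(BJ)/def2-SVP, the gas phase, with a barrier measured from the reactant at its lowest located minimum. Between the two ends of the step stands a reaction energy of -0.3 kcal/mol between the reactant and the product, each at its lowest located minimum, in electronic energy at ωB97M-V/def2-TZVP//B3LYP-D3(BJ)/def2-SVP in the gas phase. The first figure for the climb is a barrier that comes to 14.4 kcal/mol above the reactant at its lowest located minimum, in electronic energy at B3LYP-D3(BJ)/def2-SVP in the gas phase. At B3LYP-D3(BJ)/def2-SVP, in electronic energy, the SMD (solvation model based on density) continuum model of acetonitrile in place of the gas phase moves the barrier, counted from the reactant at its lowest located minimum, by 0.1 kcal/mol: the two values count as about the same. At B3LYP-D3(BJ)/def2-SVP, in electronic energy, the SMD (solvation model based on density) continuum model of toluene in place of the gas phase moves the barrier, counted from the reactant at its lowest located minimum, by 0.2 kcal/mol: the two values count as about the same. Further single-point energies come next, all on the same geometries. One entry is a barrier that comes to 14.2 kcal/mol above the reactant at its lowest located minimum, in electronic energy at B3LYP-D3(BJ)/def2-TZVP//B3LYP-D3(BJ)/def2-SVP in the gas phase. Another is a barrier that comes to 13.7 kcal/mol above the reactant at its lowest located minimum, in electronic energy at M06-2X/6-31G(d)//B3LYP-D3(BJ)/def2-SVP in the gas phase. A third is a barrier that comes to 11.7 kcal/mol above the reactant at its lowest located minimum, in electronic energy at PBE0-D3(BJ)/def2-SVP//B3LYP-D3(BJ)/def2-SVP in the gas phase. The reference figure of this discussion is a barrier that comes to 15.2 kcal/mol above the reactant at its lowest located minimum, in electronic energy at ωB97M-V/def2-TZVP//B3LYP-D3(BJ)/def2-SVP in the gas phase. The blind forecast of 22.0 kcal/mol for the barrier in electronic energy above the reactant at its lowest located minimum at ωB97M-V/def2-TZVP//B3LYP-D3(BJ)/def2-SVP in the gas phase lies 6.8 kcal/mol over the calculated value.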